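`COCc1ccc[n:2]c1.C[CH2:1][Cl:7]`

Start with what you can read off the drawing. N2 is the nitrogen of a six-membered ring, and it carries no group of its own. The methoxymethyl group stands on the ring carbon next but one to N2. In the other partner, C1 is a methylene carbon: it bears a methyl group, two hydrogens and Cl7. Here is the step as drawn: `COCc1ccc[n:2]c1.C[CH2:1][Cl:7]>>COCc1ccc[n+:2]([CH2:1]C)c1.[Cl-:7]`. The step drawn here, read from left to right, is a Menshutkin-type alkylation of an azine at nitrogen by an alkyl halide. What has to happen to the bonds? N2-C1 forms and C1-Cl7 breaks. Both partners are drawn neutral, while N2 ends with a formal positive charge and Cl7 ends as chloride.

What would you guess from the structures alone? The forecaster reasoned that the methoxymethyl group would barely change the nucleophilicity of N2. The forecaster thought that a primary carbon should be open to attack. The forecaster judged that chloride would be a moderate leaving group. The forecaster expected the polar medium to stabilise the separating charges. The forecaster inferred a value for the barrier from these points. The forecaster reasoned that C1-Cl7 would change earlier along the path than N2-C1. It also expected a late transition state. The forecaster pictured one smooth stage through a single saddle point. It reasoned that a primary carbon could not support a free cation.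

One convention before we follow the path: what follows is electronic energy at B3LYP-D3(BJ)/ma-def2-SVP (with p functions on hydrogen) in a conductor-like polarizable continuum model of acetonitrile wherever nothing else is named, with each barrier counted from the complex of the two partners; the geometries were optimised in that medium too. Bond orders are Wiberg bond orders in the IAO basis.

Now keep your eye on N2-C1 and C1-Cl7. 27% into the stretch of the path in which the bonds change, the electronic energy at B3LYP-D3(BJ)/ma-def2-SVP (with p functions on hydrogen) in a conductor-like polarizable continuum model of acetonitrile stands at 14.5 kcal/mol above the complex of the two partners; N2-C1 is 2.37 Å long (bond order 0.15), C1-Cl7 is 2.19 Å long (0.64).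

Where does the transition state lie? The transition state lies at 42% of the stretch of the path in which the bonds change. The blind forecast that the transition state would be late does not hold: the two forming and breaking bonds have made 41% of their change in bond order at the transition state, on average: by that measure (under 40% early, over 60% late) it is central; where it lies on the way, in per cent of the stretch, is another measure.

How high is that saddle point? The calculation offers a barrier of 23.1 kcal/mol in electronic energy above the complex of the two partners at ωB97M-V/def2-TZVP//B3LYP-D3(BJ)/ma-def2-SVP (with p functions on hydrogen) in a conductor-like polarizable continuum model of acetonitrile. The path's own profile has a barrier of 16.3 kcal/mol in electronic energy above the complex of the two partners at B3LYP-D3(BJ)/ma-def2-SVP (with p functions on hydrogen) in a conductor-like polarizable continuum model of acetonitrile. The blind forecast of 25.0 kcal/mol for the barrier in electronic energy above the complex of the two partners at B3LYP-D3(BJ)/ma-def2-SVP (with p functions on hydrogen) in a conductor-like polarizable continuum model of acetonitrile was 8.7 kcal/mol too high.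

Now the sequence of the two bond changes. The blind forecast that C1-Cl7 would change before N2-C1 along the path has the numbers leaning in its favour: the bond orders on either side of the saddle point put C1-Cl7 ahead, though the lead is not wide enough on every measure for a firm call. As for the shape of the path, the forecast that the path would run in one stage holds: the path has a single stage.

Then return to N2-C1 and C1-Cl7 past the saddle point. 77% into the stretch of the path in which the bonds change, the electronic energy at B3LYP-D3(BJ)/ma-def2-SVP (with p functions on hydrogen) in a conductor-like polarizable continuum model of acetonitrile stands at 5.5 kcal/mol above the complex of the two partners; N2-C1 is 1.86 Å long (bond order 0.68), C1-Cl7 is 2.71 Å long (0.11). At 77% of that stretch the path is not yet at its end: the energy there lies 28.9 kcal/mol above the minimum at the product end of the path. The calculation gives a reaction energy in electronic energy between the minima at the two ends of the path at B3LYP-D3(BJ)/ma-def2-SVP (with p functions on hydrogen) in a conductor-like polarizable continuum model of acetonitrile that comes to -23.4 kcal/mol. B3LYP-D3(BJ)/ma-def2-SVP puts this step's reaction energy too low: on the same geometries ωB97M-V/def2-TZVP gives -15.8 kcal/mol.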